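`C[C:1](C)(c1ccc(F)cc1)[c:5]1[n:2][o:4][c:6](=O)[o:8]1>>C[C:1](C)(c1ccc(F)cc1)[N:2]=[C:5]=[O:8].O=[C:6]=[O:4]`

`COc1ccccc1[C:1](C)(C)[c:5]1[n:2][o:4][c:6](=O)[o:8]1>>COc1ccccc1[C:1](C)(C)[N:2]=[C:5]=[O:8].O=[C:6]=[O:4]`

One class holds both reactions shown: taken from left to right as drawn, either one is a loss of carbon dioxide from a dioxazolone to an isocyanate (the Lossen type).

The single change between the two structures is the group on C1: the 4-fluorophenyl member has a phenyl ring with fluorine para to the ring carbon bonded to C1, and the 2-methoxyphenyl member has a phenyl ring with a methoxy group ortho to that ring carbon. The left-hand side of each reaction holds one molecule, a dioxazolone. Its five-membered ring contains one nitrogen, two oxygens and two carbons, and one of these carbons also bears a carbonyl oxygen outside the ring. Read by labels, the ring runs C5, N2, O4, C6, O8, and C1 is attached to it at C5. The right-hand side holds two molecules: the isocyanate, with C1 bonded to N2 and with C5 between N2 and O8, and carbon dioxide, which contains C6 and O4. For both reactions, C1-N2 is the new bond of the right-hand side. C1-C5, N2-O4 and C6-O8 are lost, and the ring is gone with them. C5-O8 rises to a double bond, and O4-C6 rises to a double bond. The changed group stands directly on C1, an atom whose bonds change, on both sides: there C1 is bonded to C5 on the left-hand side and to N2 on the right-hand side.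

Right-hand side less left-hand side, taken between the separate, relaxed molecules of the two sides: that is either member's reaction energy; reactants and products keep the structures optimised at B3LYP-D3(BJ)/def2-SVP, where their harmonic frequencies are computed as well; which member has the lower, that is the more negative, reaction energy is said only for differences above 1.0 kcal/mol; neither the level nor the medium changes: each number is a reaction energy at B3LYP-D3(BJ)/def2-SVP in the gas phase; each free energy is that of ideal gases at 1 atm and 298.15 K; both reactions split one molecule into two; the entropy gained with the new free motion enters only the free energy, with a minus sign.

The 4-fluorophenyl member's reaction energy in electronic energy amounts to -41.7 kcal/mol, the 2-methoxyphenyl member's to -40.4 kcal/mol; the difference comes to 1.3 kcal/mol, and the lower value belongs to the 4-fluorophenyl member.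

In free energy the reaction energy of the 4-fluorophenyl member is -56.3 kcal/mol and that of the 2-methoxyphenyl member -54.2 kcal/mol: a difference of 2.1 kcal/mol, and the 4-fluorophenyl member lies lower.

The 2-methoxyphenyl member's reaction energy less the 4-fluorophenyl member's equals the energy of an exchange on paper, in which the 2-methoxyphenyl member's reaction runs forwards and the 4-fluorophenyl member's backwards.

The shifts from electronic energy to free energy are -14.6 kcal/mol (the 4-fluorophenyl member) and -13.8 kcal/mol (the 2-methoxyphenyl member); that takes the difference from +1.3 kcal/mol to +2.1 kcal/mol: a change of 0.8 kcal/mol.

Within the class (269 counted pairs from 190 reactions), a reaction energy shifts by 14.1 kcal/mol in the median, a difference by 0.3 kcal/mol (sizes only); eight in ten differences change by 0.6 kcal/mol at most; ranking is possible in electronic energy for 104 pairs: in free energy the ranking comes out the same in 93, opposite in none, too close to call in 11; that count includes this pair.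

In the case of one more pair from this class, the difference in free energy can be put equal to the one in electronic energy, a rule that is off by 0.6 kcal/mol or less eight times out of ten; the ranking is kept in 93 of 104 ranked pairs; single reaction energies are shifted at least twice as much, 14.1 kcal/mol against 0.3 kcal/mol in the median; agreement between the two settings is counted; the accuracy of the harmonic treatment is a separate matter.

This pair's own difference changes by 0.8 kcal/mol between the two settings, outside the rule's 0.6 kcal/mol; and the 4-fluorophenyl member keeps the lower reaction energy from electronic energy to free energy.

How often such an estimate holds was counted on some computed cases of the class; for further cases it may hold less often.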